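Which atoms make up the ring in which the bonds change? The step as drawn is `c1ccc([C:1]#[C:3][CH2:9][O:6][S:4]c2ccccc2)cc1>>c1ccc([C:1](=[C:3]=[CH2:9])[S@:4](c2ccccc2)=[O:6])cc1`. In the reactant, C1 and C3 share a triple bond, C9 carries O6, and O6 carries S4 with its phenyl ring. In the product, S4 stands on C1 and holds O6 by a double bond, while C1, C3 and C9 form a chain of two double bonds. Reading the two sides against each other, C1-S4 forms and C9-O6 breaks. C3-C9 and O6-S4 each gain double-bond character. At the saddle point the reacting atoms form a ring of five atoms: C1, C3, C9, O6 and S4. As drawn, from left to right, this step is a [2,3]-sigmatropic rearrangement of a propargylic sulfenate to an allenyl sulfoxide.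

The saddle point and the minima on both sides were optimised at B3LYP-D3(BJ)/def2-SVP, and every other level here is a single point on those geometries. A careful reader wants three things settled. How high is the barrier at the geometry's own level? What does each of the other levels give? How far does each stand from the first?

Unless something else is named, an energy here is an electronic energy at B3LYP-D3(BJ)/def2-SVP in the gas phase and a barrier is counted from the reactant at its lowest located minimum. The calculation places the saddle point of this oxygen-to-sulfur shift at a barrier of 22.2 kcal/mol at B3LYP-D3(BJ)/def2-SVP in the gas phase, in electronic energy, above the reactant at its lowest located minimum. What happens when the basis set is exchanged and the functional stays? On the same geometries, the answer is a barrier of 20.7 kcal/mol at B3LYP-D3(BJ)/6-31G(d)//B3LYP-D3(BJ)/def2-SVP in the gas phase, in electronic energy, above the reactant at its lowest located minimum. What of a new functional, asked with two basis sets? The first answer is a barrier of 29.8 kcal/mol at M06-2X/6-311+G(d,p)//B3LYP-D3(BJ)/def2-SVP in the gas phase, in electronic energy, above the reactant at its lowest located minimum. The second answer is a barrier of 31.6 kcal/mol at M06-2X/6-31G(d)//B3LYP-D3(BJ)/def2-SVP in the gas phase, in electronic energy, above the reactant at its lowest located minimum. One more functional remains to be heard, and it gives a barrier of 24.0 kcal/mol at ωB97X-D/def2-TZVP//B3LYP-D3(BJ)/def2-SVP in the gas phase, in electronic energy, above the reactant at its lowest located minimum.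

Now the two minima, since a barrier alone leaves open what separates the ends of the step. Their gap at the geometry's own level is a 10.4 kcal/mol reaction energy at B3LYP-D3(BJ)/def2-SVP in the gas phase, in electronic energy, between the reactant and the product, each at its lowest located minimum. With the basis set exchanged, the answer on the same geometries is a 7.2 kcal/mol reaction energy at B3LYP-D3(BJ)/6-31G(d)//B3LYP-D3(BJ)/def2-SVP in the gas phase, in electronic energy, between the reactant and the product, each at its lowest located minimum. The next two levels begin with a 12.4 kcal/mol reaction energy at M06-2X/6-311+G(d,p)//B3LYP-D3(BJ)/def2-SVP in the gas phase, in electronic energy, between the reactant and the product, each at its lowest located minimum. The other of the two brings a 13.5 kcal/mol reaction energy at M06-2X/6-31G(d)//B3LYP-D3(BJ)/def2-SVP in the gas phase, in electronic energy, between the reactant and the product, each at its lowest located minimum. The remaining level gives a 0.4 kcal/mol reaction energy at ωB97X-D/def2-TZVP//B3LYP-D3(BJ)/def2-SVP in the gas phase, in electronic energy, between the reactant and the product, each at its lowest located minimum.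

That leaves the third question, taken through the levels in the same order: how far, and which way, does each shift the barrier? To begin, set against B3LYP-D3(BJ)/def2-SVP, B3LYP-D3(BJ)/6-31G(d)//B3LYP-D3(BJ)/def2-SVP lowers the barrier, counted from the reactant at its lowest located minimum, by 1.5 kcal/mol; both barriers are in electronic energy in the gas phase. Next, set against B3LYP-D3(BJ)/def2-SVP, M06-2X/6-311+G(d,p)//B3LYP-D3(BJ)/def2-SVP raises the barrier, counted from the reactant at its lowest located minimum, by 7.6 kcal/mol; both barriers are in electronic energy in the gas phase. Then, set against B3LYP-D3(BJ)/def2-SVP, M06-2X/6-31G(d)//B3LYP-D3(BJ)/def2-SVP raises the barrier, counted from the reactant at its lowest located minimum, by 9.4 kcal/mol; both barriers are in electronic energy in the gas phase. And to close the list, set against B3LYP-D3(BJ)/def2-SVP, ωB97X-D/def2-TZVP//B3LYP-D3(BJ)/def2-SVP raises the barrier, counted from the reactant at its lowest located minimum, by 1.8 kcal/mol; both barriers are in electronic energy in the gas phase.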